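Which bonds change when these two molecules react, as drawn in `N/[N:2]=[NH+:8]\[CH2-:1].O[CH3:7]>>N[NH:2][NH:8][CH2:1][CH2:7]O`? The steps of one class all share one pattern of changing bonds between the same elements; in this step a carbon-carbon bond forms, a hydrogen-nitrogen bond forms, a carbon-hydrogen bond breaks and a nitrogen-nitrogen double bond becomes a single bond; the members are steps that start from two molecules, taken from a public data set and computed anew. The sorting looks at the changing bonds and at which of them share an atom, at nothing beyond in the molecules; the members hold up to 9 non-hydrogen atoms.

Start with what sits at the reacting atoms. The first molecule is an open chain of three nitrogens and one carbon. N2 bears an amino group and is double-bonded to N8. N8 bears one hydrogen and the formal positive charge. Next to N8 stands C1, a methylene end with the formal negative charge. The second molecule is methanol: C7 bears the hydroxyl group and three hydrogens, and H7 is one of those three.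

Now the changes. C7-C1 forms, joining the two molecules. C7-H7 breaks, and N2-H7 forms, which places H7 on the nitrogen that bears the amino group. N2-N8 drops to a single bond. At the saddle point the reacting atoms C1, C7, H7, N2 and N8 form a ring of five atoms. The product carries no formal charges: a new two-carbon link runs from N8 to the hydroxyl group, and N2 now bears a hydrogen of its own.

B3LYP-D3(BJ)/def2-SVP, gas phase, for energies, geometries and harmonic frequencies alike; in this class two molecules meet at the saddle point, and both barriers count from the separated molecules. A barrier with zero-point energy is the electronic barrier plus the change in the energy that vibrations retain at absolute zero. This step has an electronic barrier of 41.0 kcal/mol; with zero-point energy it stands at 40.3 kcal/mol: a correction of -0.7 kcal/mol. Four in five of 36 counted steps of the class show a correction from -2.0 kcal/mol to -0.4 kcal/mol, median -1.1 kcal/mol; this step's correction lies inside that range. Taking 1.1 kcal/mol off the electronic barrier of each of these steps gave the one with zero-point energy to within 0.9 kcal/mol in at least four cases in five: the margin to keep. On this step the rule predicts 39.9 kcal/mol, the calculation finds 40.3 kcal/mol, 0.4 kcal/mol away, inside the margin.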